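`C[C:2](C)([CH2:6]CC#N)[N+:9](C)(C)[O-:1]`

The bonds at stake are H6-O1, H6-C6 and C2-N9, all three in this reaction as drawn: `C[C:2](C)([CH2:6]CC#N)[N+:9](C)(C)[O-:1]>>C[C:2](C)=[CH:6]CC#N.C[N:9](C)[OH:1]`. As drawn, from left to right, this step is a Cope elimination.

The reactant, `C[C:2](C)([CH2:6]CC#N)[N+:9](C)(C)[O-:1]`, is a tertiary amine oxide, neutral as a whole, with two formal charges on adjacent atoms: plus on N9 and minus on O1. N9 has three carbon substituents, two methyl groups and C2, and a single bond to O1. C2 bears no hydrogen; its four bonds go to two methyl groups, N9 and C6. C6 is a methylene carbon, and H6 is one of its two hydrogens. Its remaining carbon substituent is a second methylene, which carries the cyano group. Read along the connections, O1, N9, C2 and C6 make a chain of four atoms, with H6 attached at the C6 end.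

On the product side, H6-O1 forms. H6-C6 breaks, and C2-N9 breaks in the same step. C6-C2 rises to a double bond. Two molecules stand on this side, neither with a formal charge. One is the alkene `C[C:2](C)=[CH:6]CC#N`, a trisubstituted alkene in which C6 has one hydrogen. The other is the hydroxylamine `C[N:9](C)[OH:1]`, in which N9 is a neutral amine nitrogen and O1 belongs to a hydroxyl group.

A single level serves throughout, B3LYP-D3(BJ)/def2-SVP in the gas phase, for geometries and harmonic frequencies too; each reaction energy is the difference between the separate, relaxed molecules of the two sides: what the product side has, less what the reactant side has; in this class one molecule becomes two; free energies are for ideal gases at 298.15 K, each species at 1 atm; the entropy term of a correction is minus that temperature times the change of entropy, so a loss of entropy gives it a plus sign. This step's reaction energy is 4.6 kcal/mol in electronic energy and -13.8 kcal/mol in free energy: a correction of -18.4 kcal/mol. By itself the entropy term is -15.6 kcal/mol: each of the two products has translation and rotation of its own, where the one reactant had a single share; the rest of the correction, -2.8 kcal/mol, is zero-point energy and thermal enthalpy. Taking every class together, over 8,900 computed steps in which one molecule becomes two, none larger than 27 non-hydrogen atoms, the correction has a median of -15.2 kcal/mol, and four in five lie between -17.1 kcal/mol and -13.4 kcal/mol; for a step whose class is not counted, that gives the rule by the count of molecules: electronic reaction energy less 15.2 kcal/mol, margin 1.9 kcal/mol. That margin comes from the steps counted, most of which lose a small molecule, and does not hold for every class: many steps that split a molecule take off about 18 kcal/mol. Taken by itself, this class has 86 counted steps with a median correction of -17.2 kcal/mol, and -18.5 kcal/mol to -16.3 kcal/mol holds four in five; this step lies inside that range. Knowing the class sharpens the estimate: take 17.2 kcal/mol off the electronic reaction energy of a further step to reach the one in free energy, margin 1.3 kcal/mol (how far that range reaches from its median: at least four in five of the counted steps stay within that margin); the margins told here describe the correction's spread, not the reaction energy's accuracy. On this step the rule by the count of molecules gives -10.6 kcal/mol against -13.8 kcal/mol computed: 3.2 kcal/mol apart, outside the count's margin of 1.9 kcal/mol. With the class known, 4.6 kcal/mol less 17.2 kcal/mol comes to -12.6 kcal/mol, which leaves 1.2 kcal/mol to the computed -13.8 kcal/mol, inside the class's margin of 1.3 kcal/mol; on this step the class's rule is the closer of the two.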